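`c1(c(ccc(Cl)c1)[C@@H:1](n1ccnc1)[c:10]1c[nH][cH:9][c:3]1-[c:2]1[c:7](cc(c[cH:4]1)Cl)-[n:5]1ccc[cH:8]1)Cl`

We begin at the bond C3-C2, the link that joins a pyrrole ring to a benzene ring in this molecule: `c1(c(ccc(Cl)c1)[C@@H:1](n1ccnc1)[c:10]1c[nH][cH:9][c:3]1-[c:2]1[c:7](cc(c[cH:4]1)Cl)-[n:5]1ccc[cH:8]1)Cl`. The origin of the structures and energies is a neural network potential, OrbMol v2. The whole motion is a turn about C3-C2, with the pyrrole ring carried against the benzene ring and every bond left in place. What happens here is the passage of two joined aromatic rings through one plane. We mark the ring atoms on the board, starting with the pyrrole ring, whose nitrogen carries its own hydrogen and faces away from C3. Next to the axis, C10 bears a branched alkyl carbon, C9 bears a hydrogen, C7 bears an aryl ring and C4 bears a hydrogen. The carbon on C10 holds H1, an imidazole ring joined through nitrogen, and a benzene ring with chlorine at its ortho and para positions. The ring on C7 is another pyrrole, attached through its nitrogen N5, and the hydrogens on C9 and C4 carry the labels H9 and H4. A chlorine sits on the benzene ring opposite C2. In the flat form C10 lines up with C4, and C9 with C7.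

The drawing leaves the real shape open. How far from flat do the rings sit at the start, and how flat do they get in passing? How tight do H1 and H4 get, and how tight H9 and N5? Does the bond C3-C2 stretch on the way? Does the group on C7 stay still? What does the passage cost, and where does it end?

We take the ring planes first. At the transition state the angle between the two ring planes comes to 3°; it is about 40° in the form it leaves and about 50° in the form it reaches. At the saddle point the torsion angle C10-C3-C2-C7 comes to 176°. Now we turn to the contacts. At the transition state, where C10 meets C4, H1···H4 is down to 1.98 Å. At the transition state, where C9 meets C7, H9···N5 is down to 2.29 Å. Next we look at the bonds and angles around C2. In the form it leaves C3-C2 is 1.47 Å, at the saddle point 1.48 Å, in the form it reaches 1.48 Å. The angle C3-C2-C4 runs from 120° in the form it leaves to 121° at the saddle point and to 121° in the form it reaches. The group joined through C7-N5 turns as well.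

Before the energies, we note where they come from. The potential stands in for ωB97M-V/def2-TZVPD. Now we read them along the path. The scale is gas-phase electronic energy, from the starting form, where nothing else is named. The passage costs a barrier of 4.3 kcal/mol in electronic energy, or a barrier of 5.7 kcal/mol in free energy at 298 K, Grimme's treatment of low modes. The path was followed from a single initial conformer. The form it reaches holds a barrier of 2.8 kcal/mol in electronic energy for the way back. The step ends 1.5 kcal/mol above its start in electronic energy; in free energy at 298 K, end minus start is 1.2 kcal/mol. Only this passage was computed, not the one that brings C10 past C7.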